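Take the four-membered ring as drawn, `COC[C@@:1]1(C)[C:4](=O)[CH:2]=[C:6]1C`, and tell me what it carries. C1 bears a methyl group and a methoxymethyl group, and it is the one ring atom that holds two carbon groups. Its neighbour C4 is the carbonyl carbon, C2 bears a single hydrogen, and C6 bears another methyl group. That gives four ring atoms in all: C1, C4, C2 and C6, in that order around the ring. The other path is drawn from the mirror-image ring, `COC[C@]1(C)C(=O)C=C1C`, but either enantiomer can take either path.

What has to change? The C4-C1 bond breaks. C4-C2 rises to a double bond, C6-C1 rises to a double bond, and C2-C6 drops to a single bond. The ring opens to a chain: C4 ends as the central carbon of a ketene, and C1 ends as one atom of the C1-C6 double bond.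

Where, then, is the fork? The bonds are the same on both paths, so read the two products with care. The E-alkene path, `COC[C@@:1]1(C)[C:4](=O)[CH:2]=[C:6]1C>>COC/[C:1](C)=[C:6](\C)[CH:2]=[C:4]=O`, ends in `COC/[C:1](C)=[C:6](\C)[CH:2]=[C:4]=O`, with the methoxymethyl group on C1 trans to C2 across the C1-C6 double bond. The Z-alkene path, `COC[C@:1]1(C)[C:4](=O)[CH:2]=[C:6]1C>>COC/[C:1](C)=[C:6](/C)[CH:2]=[C:4]=O`, ends in `COC/[C:1](C)=[C:6](/C)[CH:2]=[C:4]=O`, with that group cis to C2.

What would you guess from these drawings alone? The forecaster reasoned that the two paths would differ in the sense of rotation at C1. It reasoned that a group ending trans to C2 would have swung outward, and that a group ending cis to C2 would have swung inward over the C2-C4 fragment. The E-alkene path would then send the methoxymethyl group outward and the methyl group inward, and the Z-alkene path would do the reverse. The forecaster argued that the larger methoxymethyl group should prefer the outside. It also argued that inward rotation would force the filled orbitals of an oxygen-bearing group against the breaking bond, and that the methyl group would tolerate the inward position better. The forecaster judged that neither effect would be large between two saturated groups. The forecaster expected that the E-alkene path would have the lower barrier, and that a definite gap would separate the two.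

What follows is electronic energy at ωB97M-V/def2-TZVP on geometries from B3LYP-D3(BJ)/def2-SVP in the gas phase wherever nothing else is named, with each barrier counted from the reactant at its lowest located minimum. The blind forecast that the E-alkene path would have the lower barrier does not hold: the barrier in electronic energy above the reactant at its lowest located minimum at ωB97M-V/def2-TZVP//B3LYP-D3(BJ)/def2-SVP in the gas phase on the E-alkene path, 32.7 kcal/mol, is higher than that on the Z-alkene path, 30.3 kcal/mol. On the size of the gap, the blind forecast of 1.5 kcal/mol for the gap by which the E-alkene path would lie below the other, both barriers taken in electronic energy above the reactant at its lowest located minimum at ωB97M-V/def2-TZVP//B3LYP-D3(BJ)/def2-SVP in the gas phase, came out 3.9 kcal/mol too large.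

How do the two paths stand side by side? In the calculation, the barrier in electronic energy above the reactant at its lowest located minimum at ωB97M-V/def2-TZVP//B3LYP-D3(BJ)/def2-SVP in the gas phase of the E-alkene path lies 2.4 kcal/mol above that of the Z-alkene path. The Z-alkene path is favoured over the E-alkene path, of the paths computed.

Next, look inside the two transition states. By bond order is meant the Wiberg bond order in the IAO basis, by charge the IAO charge, at B3LYP-D3(BJ)/def2-SVP. Start with what the paths share: the two paths are about the same in the C4-C1 distance, the charge on C4 and the charge on C1, all at the transition state. And what differs? Ask where each transition state stands on the way from ring to chain: the Z-alkene transition state is central, while the E-alkene transition state is late.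

What about the two chains at the end of the step? For these, the reaction energy in electronic energy between the separate, relaxed molecules of the two sides at ωB97M-V/def2-TZVP//B3LYP-D3(BJ)/def2-SVP in the gas phase on the Z-alkene path, 4.8 kcal/mol, and that on the E-alkene path, 3.9 kcal/mol, are about the same.

Finally, compare the barriers from the geometry calculation itself: the barrier in electronic energy above the reactant at its lowest located minimum at B3LYP-D3(BJ)/def2-SVP in the gas phase on the E-alkene path, 29.0 kcal/mol, is higher than that on the Z-alkene path, 27.5 kcal/mol.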